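Student: If I see only the two drawn structures, how high would I put the barrier for this cyano shift, and what does the transition state look like?

Let us start with somebody who had to answer that blind. The forecaster thought at once of a cyano group that moves within one molecule. The reactant is `C/[N:1]=[N:4]/[NH:7][CH2:6][C:5]#N` and the product is `[CH2-:6]/[NH+:7]=[N:4]\[N:1](C)[C:5]#N`. Read the drawings side by side. In the reactant the cyano carbon C5 is bonded to the methylene carbon C6, which is bonded to N7, and N7 carries a hydrogen. From N7 the chain goes on through N4 to N1, and N1 bears the methyl group. In the product C5 is bonded to N1, so N1-C5 forms and C6-C5 breaks. The product is drawn with a formal negative charge on C6 and a formal positive charge on N7. The reacting atoms N1, N4, N7, C6 and C5 make up a ring of five atoms at the transition state.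

Now the reasoning from those drawings. The forecaster reasoned that the electrons left on C6 would find no neutral home in the product. It reasoned that a carbanion with only a cationic nitrogen beside it would be poorly stabilised when no medium surrounds it. The forecaster thought the cyano group a good migrating group and N1 a reasonable nucleophile, but it judged that neither would make up for the carbanion. From this it expected a costly climb. It also expected a transition state that would look like the charge-separated product. For the geometry the forecaster argued that C6-C5 should already be long at such a point. It thought that N1-C5 would be the shorter of the two contacts, yet it expected that contact to remain clearly longer than a normal single bond between nitrogen and carbon.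

Turn to the computed geometry, one bond at a time. In the optimised starting structure we have C6-C5 at 1.48 Å at the reactant end of the path. The saddle point then has C6-C5 at 2.17 Å at the transition state. For this distance, the forecast of 2.15 Å for C6-C5 came out 0.02 Å too short, which counts as a hit. The other contact is the new one, and the calculation places N1-C5 at 1.44 Å. The forecast of 1.95 Å for N1-C5 came out 0.51 Å too long. For reference, the far minimum has N1-C5 at 1.35 Å at the product end of the path.

Lengths are one way to ask how far a bond has come; bond orders are another. A word on terms: by bond order is meant the Wiberg bond order in the IAO basis, by charge the IAO charge, at B3LYP-D3(BJ)/def2-SVP. The saddle point carries a bond order of 0.99 for N1-C5 at the transition state and a bond order of 0.30 for C6-C5. Set against the two ends of the path, N1-C5 has made 85% of its change in bond order, and C6-C5 has made 72% of its change in bond order. Over both bonds, the two forming and breaking bonds have made 78% of their change in bond order on average. On where the saddle point lies along the path, the blind forecast that the transition state would be late holds: the saddle point is late.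

That leaves your question about the height. The convention comes once, so that you know what is being counted: unless something else is named, an energy here is an electronic energy at ωB97M-V/def2-TZVP on geometries from B3LYP-D3(BJ)/def2-SVP in the gas phase, and a barrier is counted from the minimum at the reactant end of the path. The product minimum lies at a reaction energy in electronic energy between the minima at the two ends of the path at ωB97M-V/def2-TZVP//B3LYP-D3(BJ)/def2-SVP in the gas phase that comes to 37.4 kcal/mol. The climb to the saddle point is a barrier in electronic energy above the minimum at the reactant end of the path at ωB97M-V/def2-TZVP//B3LYP-D3(BJ)/def2-SVP in the gas phase that comes to 55.4 kcal/mol. Against that number, the blind forecast of 47.0 kcal/mol for the barrier in electronic energy above the minimum at the reactant end of the path at ωB97M-V/def2-TZVP//B3LYP-D3(BJ)/def2-SVP in the gas phase came out 8.4 kcal/mol too low.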